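For the step `N1OC(C)([C@@H](C=1[C@@]([NH2+:10]CCC)(OCC(F)(F)F)[O-:8])C[C@H](C(=O)O)N)C.c1[c:1](=[O:4])[nH:3]ccc1>>[OH:8][C@@](C1=NOC(C)(C)[C@@H]1C[C@H](C(=O)O)N)(OCC(F)(F)F)[NH:10]CCC.c1[n:3][c:1](ccc1)[OH:4]`, state which bonds change, how far each has changed at the transition state, and how high the barrier is.

Two bonds form, O8-H3 and H10-O4, and two break, N10-H10 and N3-H3. In the reactants H3 is bonded to N3 and H10 to N10; in the products the former H3 is bonded to O8 and the former H10 to O4. The change drawn is a proton relay through 2-pyridone which converts a zwitterionic tetrahedral adduct into the neutral one.

The groups around these atoms can be read off the drawing. In the substrate N10 carries the formal positive charge, a propyl group and H10, and O8 carries the formal negative charge. N10 and O8 are bonded to the same carbon, which also bears a trifluoroethoxy group and a carbon of a ring. In the pyridone, N3 carries H3 and is bonded to C1, and C1 bears O4. As drawn, O4-C1 becomes single in the product, and both product molecules are neutral.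

Two questions are open. Does each hydrogen stand nearer its old atom or its new one at the saddle point? And how far has each bond changed there?

For the bonds that break, the computed structure shows an N10-H10 distance of 1.05 Å in the path's first minimum and N3-H3 at 1.04 Å at the path's start. For the bonds that form, the computed values are O8-H3 at 1.00 Å at the path's end and H10-O4 at 1.00 Å at the path's product end. The saddle point lies between these two pictures. Of the two new bonds, O8-H3 in the transition structure, 1.38 Å, is longer than H10-O4, 1.15 Å. Of the two old ones, N3-H3 in the transition state, 1.14 Å, is shorter than N10-H10, 1.36 Å.

Bond orders come next, and GFN2-xTB supplied the bond orders, of Wiberg's kind. Around H3 the transition state shows an O8-H3 bond order of 0.26 at the transition state and an N3-H3 bond order of 0.62. Around H10 the same structure shows an H10-O4 bond order of 0.52 and an N10-H10 bond order of 0.34. In the pyridone ring it has an O4-C1 bond order of 1.31.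

That leaves the energies. A neural network potential named OrbMol v2 provided both geometries and energies. For the height of the step, gas-phase free energy (low modes after Grimme, at 298 K and 1 atm) is meant, measured from the starting minimum, where nothing else is named; at the reactant end the molecules lie together as a single complex. The computation returns a 2.5 kcal/mol barrier. How do the two sides of the step compare? The optimised structures give a reaction energy of -0.5 kcal/mol from the first minimum to the last, where the products remain together as one complex. The path began from one starting conformer. The potential aims to copy ωB97M-V in def2-TZVPD. The energy of the saddle point was lowered by three tenths of a kcal/mol, to agree with DFT on steps of this kind.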